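A forecaster working from this step had the structures, the bonds that change, the level, the medium and the question in hand, and it had no number of the calculation. The step as drawn is `C=C[N:1]=[N+:2]=[N-:7].CCOC[C:9]#[CH:3]>>C=C[n:1]1[n:2][n:7][c:9](COCC)[cH:3]1`. As drawn, from left to right, this step is a 1,3-dipolar cycloaddition of an azide to an alkyne. Partner A is `C=C[N:1]=[N+:2]=[N-:7]`, which bears N1, N2 and N7, and partner B is `[CH:3]#[C:9]COCC`, which bears C3 and C9.

In partner A a chain of three nitrogens runs from N1, which carries the vinyl group, through N2, which bears the formal positive charge, to the end atom N7, which bears the formal negative charge. In partner B the triple bond joins C3, the terminal carbon with its hydrogen, to C9, which carries the ethoxymethyl group. Two bonds form, N1-C3 and N7-C9, so a ring closes. Its atoms run N1, N2, N7, C9, C3 and back to N1. The product as drawn holds a five-membered ring of three nitrogens and two carbons. The vinyl group stays on N1, the hydrogen stays on C3, and the ethoxymethyl group stays on C9.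

The forecaster judged the azide a fairly poor dipole and the alkyne unactivated. It reasoned that the frontier-orbital gap would be large and that the step would be slow, with a barrier to match. The forecaster thought the vinyl group on N1 would do little to lower that barrier. The forecaster assumed the ethoxymethyl group would scarcely change the reactivity of the alkyne because its oxygen stood one carbon removed from C9. Both forming bonds were expected to be long at the transition state. The forecaster expected N1-C3 to be slightly shorter than N7-C9 because N1 should be the stronger nucleophile and C3 the unhindered carbon. The geometry was thought to lie roughly midway between the separated reactants and the finished ring. The forecaster concluded that the transition state would be central.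

Now to the calculation. It locates a saddle point with a single imaginary frequency of 357i cm-1, and along the path the bonds change in one stage.

How high is the climb to that point? For the energies, what follows is electronic energy at ωB97M-V/def2-TZVP on geometries from B3LYP-D3(BJ)/def2-SVP in the gas phase, with each barrier counted from the complex of the two partners, wherever nothing else is named. With the other starting point and the geometry level, the calculation arrives at a barrier of 13.8 kcal/mol above the separated molecules, in electronic energy at B3LYP-D3(BJ)/def2-SVP in the gas phase. The main figure for this step is a barrier of 23.0 kcal/mol above the complex of the two partners, in electronic energy at ωB97M-V/def2-TZVP//B3LYP-D3(BJ)/def2-SVP in the gas phase. The blind forecast of 26.5 kcal/mol for the barrier in electronic energy above the complex of the two partners at ωB97M-V/def2-TZVP//B3LYP-D3(BJ)/def2-SVP in the gas phase was 3.5 kcal/mol too high. The whole path spans a -69.4 kcal/mol reaction energy between the minima at the two ends of the path, in electronic energy at ωB97M-V/def2-TZVP//B3LYP-D3(BJ)/def2-SVP in the gas phase.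

What do the two partners pay to reach the geometry of the saddle point? The electronic distortion energy of partner A at B3LYP-D3(BJ)/def2-SVP in the gas phase, 18.4 kcal/mol, is larger than that of partner B, 7.7 kcal/mol. Set against this cost stands an electronic interaction energy of -12.2 kcal/mol between the two distorted partners at the transition state at B3LYP-D3(BJ)/def2-SVP in the gas phase.

How long are the forming bonds at the saddle point? The optimised structure has N1-C3 at 2.21 Å at the transition state. The forecast of 2.20 Å for N1-C3 was 0.01 Å too short, which counts as a hit. The second contact comes out with N7-C9 at 2.16 Å. The forecast of 2.30 Å for N7-C9 was 0.14 Å too long, which counts as a hit. Side by side, N7-C9 at the transition state, 2.16 Å, is shorter than N1-C3, 2.21 Å. The finished ring has N1-C3 at 1.37 Å at the product end of the path and N7-C9 at 1.37 Å. The motion across the saddle point involves both contacts: of the stretching of the two forming bonds in the imaginary mode, N1-C3 makes up 32%, and of the stretching of the two forming bonds in the imaginary mode, N7-C9 makes up 68%.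

How far have the bonds come at that point? For this question, charges are IAO charges and bond orders are Wiberg bond orders in the IAO basis, at B3LYP-D3(BJ)/def2-SVP. The saddle point carries an N1-C3 bond order of 0.27 at the transition state and an N7-C9 bond order of 0.30. Within the two partners it carries an N2-N7 bond order of 2.12 and a C3-C9 bond order of 2.53. On the scale of the whole path, the two forming bonds have made 22% of their change in bond order on average. The calculation assigns a synchronicity of 0.98 at the transition state, and at the transition state, N7-C9 and N1-C3 are about equally far along. The blind forecast that the transition state would be central does not hold: the saddle point is early.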